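A: Two bonds change, and this drawing names them: `C[C@@H](c1ccccc1)[N:5](CCC[CH2:8][Br:9])[C@@H](C[C@H](O)c1ccc(Cl)cc1)C(=O)O>>C[C@@H](c1ccccc1)[N+:5]1([C@@H](C[C@H](O)c2ccc(Cl)cc2)C(=O)O)CCC[CH2:8]1.[Br-:9]`. N5-C8 forms and C8-Br9 breaks.

A: Read left to right, the step is a cyclisation in which an amine drives out bromide from its own chain.

B: What sits on the reacting atoms?

A: N5 carries the four-carbon chain, a carbon bearing methyl and phenyl groups, and a carbon bearing a carboxylic acid group and a side chain. C8 is the methylene end of that four-carbon chain, with Br9 on it.

B: Do the hydroxyl group and the chlorophenyl ring on the side chain change?

A: The drawing shows both unchanged on the two sides, and the carboxylic acid group as well. The product holds a ring of five atoms. Its ring nitrogen bears a formal positive charge, and bromide stands apart as an anion.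

B: How long are the two bonds at the saddle point?

A: The saddle point shows lengths of 2.10 Å for N5-C8 and 2.51 Å for C8-Br9 at the saddle point. For comparison, the optimised reactant has C8-Br9 at 1.95 Å in the path's first minimum, and the product has N5-C8 measuring 1.51 Å at the path's end.

B: And how far has each bond changed at the transition state?

A: For this step, GFN2-xTB yielded the bond orders, of Wiberg's kind. The transition state has an N5-C8 bond order of 0.31 at the transition state and a C8-Br9 bond order of 0.55.

B: How high is the barrier, and where does the step finish?

A: For the energies, the zero is the starting minimum, in gas-phase electronic energy, unless noted. OrbMol v2 (a neural network potential) supplied both energies and geometries. The climb comes out as a barrier of 30.2 kcal/mol. The step closes with a reaction energy of 8.2 kcal/mol between the path's two minima, with the products together as an ion pair. One initial conformer lies behind the barrier. The potential imitates ωB97M-V in def2-TZVPD. The uphill reaction energy belongs to the gas phase. A polar solvent stabilises the ammonium and bromide ions, and there such a ring closure runs downhill.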